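Student: How does this open chain close to a four-membered ring, and where on the way does the energy peak?

Start with what the drawing shows. The open chain is `CO/[C:3](C)=[N:7]/[CH:6]=[CH:8]/C`. C3 carries a methoxy group and a methyl group and is drawn with a double bond to N7. N7 is singly bonded to C6, and C6 is drawn with a double bond to C8, which carries a methyl group. The ring compound is `CO[C:3]1(C)[N:7]=[CH:6][CH:8]1C`. Four atoms make up its ring: C3, N7, C6 and C8. To get there, C3-C8 forms as a new bond between the two ends of the chain. C3-N7 drops to a single bond. C6-N7 rises to a double bond. C6-C8 drops to a single bond. The methoxy group and both methyl groups stay where they were.

What would one expect from these drawings alone? The forecaster reasoned that two conjugated double bonds are traded for a small ring that keeps only one. It thought that the twist bringing the two chain ends together should interrupt the conjugation ahead of the new bond. The forecaster argued that the methoxy oxygen shares electrons with C3 in the open form, and that this support would vanish once C3 is saturated. The climb was therefore expected to be high and the closure costly in energy. The forecaster inferred that the transition state should then look like the ring. It pictured ring closure and the shifting of the double bonds as one continuous motion, so that the path would show no separate phases.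

Now follow the path itself. Two conventions come in here: unless something else is named, an energy here is an electronic energy at B3LYP-D3(BJ)/def2-SVP in the gas phase, and a barrier is counted from the minimum at the reactant end of the path. Also, by bond order is meant the Wiberg bond order in the IAO basis, by charge the IAO charge.

The place to watch is the gap between the two chain ends. At the top of the profile, at 52% of the stretch of the path in which the bonds change the electronic energy at B3LYP-D3(BJ)/def2-SVP in the gas phase is 42.6 kcal/mol above the minimum at the reactant end of the path, with C3-C8 at 2.08 Å (bond order 0.49). On the location of the saddle point, the transition state lies at 52% of the stretch of the path in which the bonds change. On its position: the blind forecast that the transition state would be late does not hold: judged by how far the bond changes have come, the transition state is central.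

How high is the top? The calculation gives a barrier of 42.6 kcal/mol in electronic energy above the minimum at the reactant end of the path at B3LYP-D3(BJ)/def2-SVP in the gas phase. A single-point energy on the same geometry gives a barrier of 40.7 kcal/mol in electronic energy above the minimum at the reactant end of the path at ωB97M-V/def2-TZVP//B3LYP-D3(BJ)/def2-SVP in the gas phase. On the height: the blind forecast of 42.0 kcal/mol for the barrier in electronic energy above the minimum at the reactant end of the path at B3LYP-D3(BJ)/def2-SVP in the gas phase came out 0.6 kcal/mol too low, which counts as a hit.

Next, look at the same pair of atoms at the product end of the stretch. There, at 99% of the stretch of the path in which the bonds change the electronic energy at B3LYP-D3(BJ)/def2-SVP in the gas phase is 29.0 kcal/mol above the minimum at the reactant end of the path, with C3-C8 at 1.69 Å (bond order 0.87).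

That leaves the question of how the path is divided. On its shape: the blind forecast that the path would run in one stage holds: the path has a single stage.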